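Which bonds form and which break in this step? Read them off the drawing. `[Rh+2:1]<-1<-2<-3<-4(<-[n:5]5c(-c6[cH:3]cccc6O)cc(cc5-c5ccc(O)cc5)-c5cscc5)(<-[c]5(C)[c]4([c]1([c-]3([c]52C)C)C)C)[O:6]C(C)=[O:4]>>[Rh+2:1]<-1<-2<-3<-45(<-[O:6]=C([OH:4])C)(<-[n:5]6c(-c7c(O)ccc[c:3]75)cc(-c5cscc5)cc6-c5ccc(O)cc5)<-[c]5([c]1([c-]2(C)[c]4([c]53C)C)C)C` By the drawing, Rh1-C3 and H3-O4 form, and C3-H3 breaks. The step is a carbon-hydrogen cleavage at rhodium in which a bound carboxylate takes the hydrogen. What sits on the metal? The ligands on Rh1 at the start include pentamethylcyclopentadienyl and acetate. The acetate holds Rh1 through O6, and its other oxygen, O4, hangs free. A pyridine ring also holds Rh1 through N5. Beside N5, that ring carries the phenol ring that bears C3 and H3, with the hydroxyl group on the far side of the joining carbon. A second phenol ring sits on the other side of N5, and a thienyl ring sits opposite N5. Arrows in the drawing mark atoms through which ligands lend electrons to the metal, and arrows from neighbouring carbons stand together for one side-on hold. At the end, a new ring runs through Rh1, N5 and C3, and acetic acid stays on the metal through O6. The energies and coordinates were computed with a neural network potential, OrbMol v2. What charge does the drawing carry? The system bears a single positive charge, and the counterion was left out. Which form serves as the zero? The barrier is counted from the form with a free carboxylate arm, not from the chelate. What happens to the moving hydrogen? At the start C3-H3 is 1.09 Å, at the saddle point 1.33 Å. Where does it go? H3-O4 is 1.30 Å at the transition state and 0.98 Å at the end. How straight is its path? At the transition state the angle C3-H3-O4 comes to 166°. What does the metal do with C3? Rh1-C3 runs from 2.69 Å at the start to 2.22 Å at the saddle and to 2.02 Å at the end. What does the acetate do meanwhile? Rh1-O6 measures 2.11 Å at the saddle point, against 2.05 Å at the start and 2.19 Å at the end. And the angles at the metal? The angle O6-Rh1-C3 measures 97° in the transition state, and the angle N5-Rh1-C3 moves from 77° in the transition structure to 79° at the end. Now turn to the energies. OrbMol v2 was fitted to ωB97M-V/def2-TZVPD, and a small network trained at this level on similar steps corrected its electronic energies. What do those energies leave out? The electronic energies hold no zero-point energy, and a hydrogen moves in this step. The scale is gas-phase electronic energy, from the first minimum. The path crosses a barrier that comes to 9.0 kcal/mol. The path was traced from a single initial conformer. Where does it finish? The step ends 7.8 kcal/mol below its start. From there you face a return barrier of 16.8 kcal/mol.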